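`COC(=O)[N-:7][N+:8](C)=[CH2:9].c1coc([C:3]#[CH:1])n1`

C9-C3, N7-C1, C9-N8 and C3-C1: which of these bonds have to be made, and which have to give up bond order, in `COC(=O)[N-:7][N+:8](C)=[CH2:9].c1coc([C:3]#[CH:1])n1>>COC(=O)[N:7]1[N:8](C)[CH2:9][C:3](c2ncco2)=[CH:1]1`? The step drawn here, read from left to right, is a 1,3-dipolar cycloaddition of an azomethine imine to an alkyne.

What is the first molecule on the left, `[CH2:9]=[N+:8](C)[N-:7]C(=O)OC`? It is a chain of three atoms, C9, N8 and N7. C9 is a methylene end, joined by a double bond to N8. N8 carries a formal positive charge and a methyl group. N7 carries a formal negative charge and a methoxycarbonyl group.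

What is its partner, `[CH:1]#[C:3]c1ncco1`? It is a terminal alkyne with the triple bond C3-C1. C1 bears one hydrogen. C3 is bonded to a carbon of a five-membered ring that holds one oxygen and one nitrogen, and this ring carbon stands between those two atoms.

What stands on the right, `COC(=O)[N:7]1[CH:1]=[C:3](c2ncco2)[CH2:9][N:8]1C`? It is one neutral molecule, built on a new five-membered ring. The ring runs from N7 through N8, C9, C3 and C1 and back to N7.

Which bonds are new? C9-C3 forms, joining the methylene end to the inner alkyne carbon. N7-C1 forms, joining the negatively charged nitrogen of the left side to the terminal alkyne carbon.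

Which bonds are gone? No bond breaks outright. C9-N8 drops to a single bond, and C3-C1, triple on the left, is a double bond on the right.

Which way round do the partners meet? The carbon bearing the oxygen-and-nitrogen ring, C3, is bonded to C9, and the carbon bearing the hydrogen, C1, is bonded to N7.

The geometries come from B3LYP-D3(BJ)/def2-SVP and stay the same at both levels; by reaction energy is meant the difference between the separate, relaxed molecules of the two sides; the comparison is of electronic energies in the gas phase. From B3LYP-D3(BJ)/def2-SVP to B3LYP-D3(BJ)/def2-TZVP this step's reaction energy goes from -71.9 kcal/mol to -63.5 kcal/mol: the reaction energy shifts by +8.4 kcal/mol. Among the 448 steps counted for this class, the shift has its median at +9.2 kcal/mol; +8.2 kcal/mol to +10.2 kcal/mol holds eight of ten; not among those counted, this step lies inside that span. Given a further step of the class, add 9.2 kcal/mol to its reaction energy at B3LYP-D3(BJ)/def2-SVP to estimate the one at B3LYP-D3(BJ)/def2-TZVP, usually to within 1.0 kcal/mol (how far that span reaches from its median); the margin is on the shift between the two levels alone, not on how accurate either level is. This step by the rule: -71.9 kcal/mol plus 9.2 kcal/mol comes to -62.7 kcal/mol, against -63.5 kcal/mol at B3LYP-D3(BJ)/def2-TZVP; the difference, 0.8 kcal/mol, is inside the margin; without the median shift the two values lie 8.4 kcal/mol apart.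

How often such an estimate holds was counted on some computed cases of the class; for further cases it may hold less often.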